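`C/[N:2]=[N+:3](\C)[N-:7]c1ccccc1F.Cl[C:9]#[CH:4]>>C[N:2]1[N:3](C)[N:7](c2ccccc2F)[C:9](Cl)=[CH:4]1`

`C/[N:2]=[N+:3](\C)[N-:7]C(=O)C(F)(F)F.Cl[C:9]#[CH:4]>>C[N:2]1[N:3](C)[N:7](C(=O)C(F)(F)F)[C:9](Cl)=[CH:4]1`

As drawn, from left to right, either reaction is a 1,3-dipolar cycloaddition of an azimine to an alkyne.

The single change between the two structures is the group on N7: the 2-fluorophenyl member carries a 2-fluorophenyl ring there, and the trifluoroacetyl member carries a trifluoroacetyl group. In the 2-fluorophenyl member, a ring carbon is bound to N7 and the fluorine stands on the neighbouring ring carbon. In the trifluoroacetyl member, the carbonyl carbon is bound to N7 and the three fluorines stand on the carbon beyond it. All other atoms are the same in both reactions. The azimine is an open chain of three nitrogen atoms. N2 bears a methyl group and is doubly bonded to N3; N3 bears the other methyl group and the formal positive charge; N7 bears the formal negative charge and is singly bonded to N3. The partner in both reactions is chloroethyne, with chlorine on C9, hydrogen on C4 and a triple bond between these two carbons. Two bonds form, N2-C4 and N7-C9, and none breaks as drawn. N7 gains a bond, so the changed group sits directly on a reacting atom. N2-N3 drops to a single bond, and C4-C9 becomes a double bond. Each product is a neutral five-membered ring of N2, N3, N7, C9 and C4, with the changed group still on N7.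

The kind of energy and the level stay the same throughout: electronic energy, at B3LYP-D3(BJ)/def2-SVP; no structure is optimised anew in the solvent model: the geometries are the gas-phase ones; two barriers that lie 1.0 kcal/mol or less apart count as too close to call; either member's barrier starts from the separated molecules. In the gas phase, the 2-fluorophenyl member has a barrier of 10.7 kcal/mol and the trifluoroacetyl member one of 8.3 kcal/mol, a gap of 2.4 kcal/mol with the trifluoroacetyl member as the lower. The 2-fluorophenyl member's barrier stands at 12.1 kcal/mol and the trifluoroacetyl member's at 10.6 kcal/mol in a conductor-like polarizable continuum model of toluene, a gap of 1.5 kcal/mol with the trifluoroacetyl member as the lower. The change from the gas phase to the conductor-like model of toluene moves the 2-fluorophenyl member's barrier by +1.4 kcal/mol and the trifluoroacetyl member's by +2.3 kcal/mol; the gap between the two, counted as the trifluoroacetyl member's barrier less the 2-fluorophenyl member's, changes from -2.4 kcal/mol to -1.5 kcal/mol, by 0.9 kcal/mol. Across 532 counted pairs of 359 reactions in this class, the median size of a barrier's move is 2.0 kcal/mol, that of a gap's move 0.6 kcal/mol; 1.2 kcal/mol or less holds for eight of ten gaps; 355 of the pairs have a gap that is called in the gas phase: in the conductor-like model of toluene the order is kept in 325 of these, turned round in 2 and too close to call in 28; the count holds this pair too. Turning to a further pair of the class, what the gap is in the gas phase serves as the estimate in the conductor-like model of toluene, and 1.2 kcal/mol is what eight of ten keep within; the barriers themselves move at least twice as far: 2.0 kcal/mol in the median against 0.6 kcal/mol; how true the continuum model is lies outside these numbers. Here the gap moves by 0.9 kcal/mol and so lies within the 1.2 kcal/mol that eight of ten keep; the pair's order holds: the trifluoroacetyl member has the lower barrier in the gas phase and in the conductor-like model of toluene.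

How often such an estimate holds was counted on some computed cases of the class; for further cases it may hold less often.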